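Two drawings, and I read them in order: the first reaction, `CC(O)(C[CH:7](C)O)[C:6](=O)[OH:5]>>CC1(O)C[C:7](C)(O)[C:6]1=O.[OH2:5]`, and the second reaction, `[H]/N=[C:3](\OC)[C:11](=[O:4])[NH:8]N>>[O+:4]#[C-:11].[H]/N=[C:3](\OC)[NH:8]N`. Each has one molecule on the left and two on the right. Each right-hand side holds a small molecule: water in the first drawing, carbon monoxide in the second.

I start with the first reaction and I go atom by atom. What goes in is `CC(O)(C[CH:7](C)O)[C:6](=O)[OH:5]`. I begin at the acid end. C6 is the carboxylic acid carbon, and it carries a double-bonded oxygen and the hydroxyl oxygen O5. C6 is attached to a carbon with four heavy neighbours: C6 itself, a methyl group, a hydroxyl group and a methylene group. The methylene group is bonded to C7. C7 carries a methyl group, a hydroxyl group and the hydrogen H7. That makes three hydroxyl groups in all, one of them in the acid, and two methyl groups. The molecule is an open chain with no ring.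

Now the changes, and I name them one by one. C7-H7 breaks. C6-O5 breaks. C7-C6 forms. O5-H7 forms. Two bonds form and two break. The hydroxyl oxygen O5 leaves C6 and picks up H7, which gives water, `[OH2:5]`. The other product is `CC1(O)C[C:7](C)(O)[C:6]1=O`. I count its ring: C6, C7, the methylene carbon and the carbon with the methyl and hydroxyl groups. Four ring atoms, all carbon. C6 keeps its double-bonded oxygen, and the acid group has become a ketone inside the ring. The two chain hydroxyl groups are still there, each on its own ring carbon, and so are the two methyl groups. What is new is a ring, a ketone and a water molecule. At the saddle point the reacting atoms make up a ring of four atoms, and those atoms are C7, C6, O5 and H7.

Each barrier is counted from the minimum at the reactant end of the path; all stand at ωB97M-V/def2-TZVP on geometries from B3LYP-D3(BJ)/def2-SVP in the gas phase. A frequency calculation at B3LYP-D3(BJ)/def2-SVP gives the zero-point and thermal terms; the temperature is 298.15 K. The barrier of the first reaction, kind by kind, in kcal/mol: 88.2 (electronic energy), 83.0 (with zero-point energy), 82.8 (enthalpy), 84.2 (free energy, harmonic, 1 atm), 83.6 (free energy, low modes after Grimme, 1 M).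

Now the second reaction, and a fresh start from its drawing. Its reactant is `[H]/N=[C:3](\OC)[C:11](=[O:4])[NH:8]N`. I read it from the middle. C3 carries an imine nitrogen with one hydrogen on it, a methoxy group and C11. C11 is a carbonyl carbon, with O4 as its double-bonded oxygen. C11 also carries N8. N8 bears one hydrogen and an amino group. That gives three nitrogens and two oxygens in one open chain.

I go through the changes in turn. C11-C3 breaks. N8-C11 breaks. N8-C3 forms. Two bonds break and one forms. C11 leaves with O4 as carbon monoxide, `[C-:11]#[O+:4]`, drawn with a triple bond, a formal minus on carbon and a formal plus on oxygen. C11-O4 is a double bond in the reactant and a triple bond in the product drawing. The other product is `[H]/N=[C:3](\OC)[NH:8]N`. There C3 still carries the imine nitrogen and the methoxy group, and its third neighbour is N8. N8 keeps its hydrogen and its amino group. The carbonyl unit has been cut out of the chain, and the two atoms that stood on either side of it are now bonded. The hydrogens on the nitrogens and on the methyl carbon stay where they are. At the saddle point C3, C11 and N8 make up a ring of three atoms, and O4 lies outside it.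

From electronic energy to free energy, the second reaction's barrier in kcal/mol reads 87.7 (electronic energy), 84.1 (zero-point energy added), 84.2 (enthalpy), 84.6 (free energy, harmonic, 1 atm), 84.3 (free energy, low modes after Grimme, 1 M).

Back to the left-hand sides: each drawing starts from a single molecule. A move of the standard state from 1 atm to 1 M changes neither free-energy barrier: one species goes in and one saddle point comes out in each reaction. The low modes' treatment after Grimme moves the first reaction's barrier by -0.6 and the second's by -0.3 kcal/mol in the last step, apart from the standard state.

I put the drawings next to each other now. Both reactants are open chains. Both carry a carbonyl carbon bonded to a carbon that also bears a heteroatom, and in both that carbonyl carbon is among the reacting atoms. Both set free a small molecule. They part in what the carbonyl carbon does. In the first reaction it stays in the large product and takes a new bond to carbon. In the second reaction it departs with its oxygen. The first reaction builds a ring into its large product. The second reaction ends in an open chain, shortened by one carbonyl unit. The first reactant has only carbon, oxygen and hydrogen, with four oxygens. The second reactant has three nitrogens beside its two oxygens. The ring at the first saddle point holds a hydrogen among its four atoms. The ring at the second saddle point holds three heavy atoms.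

Going back over the named atoms of both drawings, one or more of the bonds that form or break in the first reaction end at a hydrogen atom, in the second reaction none does; both start from one molecule and end as more than one; the two are paired because their electronic barriers lie within 5.0 kcal/mol, their heavy atoms within three, they share no molecule and are not of one class. The two barriers lie within 1.0 kcal/mol of each other at both ends of the series, in electronic energy and in free energy (low modes after Grimme, 1 M). Zero-point energy changes the first reaction's barrier less the second's by -1.6, the step to enthalpy by -0.3, the step to free energy by +1.0 and the last step by -0.3 kcal/mol: -1.2 kcal/mol in all, from +0.5 kcal/mol in electronic energy to -0.7 kcal/mol in free energy (low modes after Grimme, 1 M); a plus raises the first reaction's barrier against the second's. Of the four steps zero-point energy moves the gap most; that step leads in 81 of every 100 pairs of this kind (a hydrogen at the changing bonds in one reaction alone; both from one molecule to more than one) drawn as this one is, computed alike, in which one step leads at all; what zero-point energy gives, the step to free energy takes back in part. With zero-point energy the first reaction's barrier changes by -5.2 and the second reaction's by -3.6 kcal/mol: the lower step, by 1.6 kcal/mol, is the first reaction's.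

C7-H7 sits on the carbon that bears a methyl group and a hydroxyl group, with a methylene group between that carbon and the carbon next to the acid group. Counting the bonds to hydrogen in each drawing, the first reaction has twelve modes above 2,500 cm-1 in the reactant and eleven at the saddle point; the second has seven and seven; in both the first count equals the number of bonds to hydrogen atoms; C7-H7, the one bond to hydrogen that breaks in the first reaction, stands beside one such mode that is missing at its saddle point; the second reaction has no bond to hydrogen that breaks and keeps every such mode. Taking the bonds to hydrogen apart from everything else, of the two zero-point steps the modes above 2,500 cm-1 give -4.5 in the first reaction and -0.2 kcal/mol in the second, 4.3 kcal/mol apart, the lower in the first reaction; all other modes together give -0.7 in the first and -3.4 kcal/mol in the second. Back with my own pair, one drawing has a carbon handing its hydrogen to an oxygen, and as in 82 of 100 pairs of this kind, the reaction with a hydrogen among the atoms whose bonds form or break has the lower zero-point step; this share is counted over all pairs of the kind, and asks only which zero-point step is the lower. The modes above 2,500 cm-1 are the stretches of the bonds to hydrogen; in the first reaction the hydrogen whose bond breaks has no such stretch at the saddle point, and that stretch's zero-point energy comes off the barrier; all other modes together take back 2.7 kcal/mol of the 4.3 kcal/mol that the modes above 2,500 cm-1 put between the two zero-point steps.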